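How far does the barrier of this step differ from one level of theory to the next?

Begin with the bonds: in `c1csc(/[CH:2]=[CH:6]/[CH:9]=[CH2:7])c1.CO/[CH:8]=[CH:5]/C#N>>CO[C@H:8]1[C@H:2](c2cccs2)[CH:6]=[CH:9][CH2:7][C@@H:5]1C#N`, C7-C5 and C2-C8 have to be made. Nothing breaks outright. C7-C9 drops to a single bond, C6-C2 drops to a single bond, C5-C8 drops to a single bond, and C9-C6 rises to a double bond. C2 carries the thiophene ring, C8 the methoxy group and C5 the cyano group, while C7 is the methylene end of the chain. In the product, C2, C6, C9, C7, C5 and C8 make up a ring of six atoms.

The step drawn here, read from left to right, is a Diels-Alder reaction.

At the saddle point the reacting atoms form a ring of six atoms, and its shape is endo, with the cyano group as the reference group. That saddle point and the minima on both sides were optimised at B3LYP-D3(BJ)/def2-SVP, and each other level here is a single point on those geometries.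

Now your question can be put more exactly. What does moving these same structures to B3LYP/def2-SVP do to the barrier? And what does B3LYP/6-31G(d) do to it? Before any number, the convention: energies are given in electronic energy at B3LYP-D3(BJ)/def2-SVP in the gas phase and a barrier is counted from the separated molecules, unless something else is named.

Take first the level that keeps the basis set of the optimisation: from B3LYP-D3(BJ)/def2-SVP to B3LYP/def2-SVP//B3LYP-D3(BJ)/def2-SVP the barrier, counted from the separated molecules, rises by 12.3 kcal/mol; both barriers are in electronic energy in the gas phase. Next comes the level with the other basis set: from B3LYP-D3(BJ)/def2-SVP to B3LYP/6-31G(d)//B3LYP-D3(BJ)/def2-SVP the barrier, counted from the separated molecules, rises by 12.1 kcal/mol (this shift includes the effect of dropping the dispersion correction); both barriers are in electronic energy in the gas phase.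

What, then, are the barriers themselves? The level of the geometry gives a 20.8 kcal/mol barrier at B3LYP-D3(BJ)/def2-SVP in the gas phase, in electronic energy, above the separated molecules. The single point with the same basis set comes to a 33.1 kcal/mol barrier at B3LYP/def2-SVP//B3LYP-D3(BJ)/def2-SVP in the gas phase, in electronic energy, above the separated molecules. The remaining single point comes to a 32.9 kcal/mol barrier at B3LYP/6-31G(d)//B3LYP-D3(BJ)/def2-SVP in the gas phase, in electronic energy, above the separated molecules.

You may also ask about the whole step, from the two starting molecules to the product. The level of the geometry gives a -32.1 kcal/mol reaction energy at B3LYP-D3(BJ)/def2-SVP in the gas phase, in electronic energy, between the separate, relaxed molecules of the two sides. The single point with the same basis set comes to a -21.1 kcal/mol reaction energy at B3LYP/def2-SVP//B3LYP-D3(BJ)/def2-SVP in the gas phase, in electronic energy, between the separate, relaxed molecules of the two sides. The remaining single point comes to a -21.5 kcal/mol reaction energy at B3LYP/6-31G(d)//B3LYP-D3(BJ)/def2-SVP in the gas phase, in electronic energy, between the separate, relaxed molecules of the two sides.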